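Two bonds have to be made and one has to be broken in `[CH2:8]=[O+:4][O-:9].CC1([OH:1])CCCC1>>CC1([O:1][CH2:8][O:4][OH:9])CCCC1`: C8-O1 and O9-H1 form, and O1-H1 breaks. The step drawn here, read from left to right, is an addition of the O-H bond of a single water or alcohol molecule across a carbonyl oxide, computed in the gas phase. The carbonyl oxide `[CH2:8]=[O+:4][O-:9]` is a chain of three heavy atoms, C8, O4 and O9. C8 is a methylene end, joined to O4 by a double bond; O4 carries the formal positive charge and O9, at the other end of the chain, the formal negative charge. The alcohol `CC1([OH:1])CCCC1` has a five-membered carbon ring, and one ring carbon bears both a methyl group and O1, with H1 on O1. The new bond C8-O1 joins the two molecules, and the new bond O9-H1 places H1 on the terminal oxygen of the chain. H1 therefore leaves O1, and O1 ends up bonded to the ring carbon and to C8. C8-O4 drops to a single bond. The product `CC1([O:1][CH2:8][O:4][OH:9])CCCC1` holds the chain O1, C8, O4, O9, H1, and the formal charges of the carbonyl oxide are gone. Two matters are open: where the transition state lies on the path, and in what order the bonds change.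

Here the level is B3LYP-D3(BJ)/def2-SVP in the gas phase, energies are told in electronic energy and a barrier is measured from the complex of the two partners, save where something else is named. Bond orders are Wiberg bond orders in the IAO basis. The atoms to follow along the path are C8, O1, O9 and H1: at 25% of the stretch of the path in which the bonds change, the electronic energy at B3LYP-D3(BJ)/def2-SVP in the gas phase is 5.3 kcal/mol above the complex of the two partners, with C8-O1 at 2.08 Å (bond order 0.28), O9-H1 at 1.63 Å (0.18), O1-H1 at 1.02 Å (0.69). Where does the transition state lie? The transition state lies at 31% of the stretch of the path in which the bonds change. The calculation gives a barrier of 5.4 kcal/mol at B3LYP-D3(BJ)/def2-SVP in the gas phase, in electronic energy, above the complex of the two partners. Beside it stands a barrier of 3.6 kcal/mol at ωB97M-V/def2-TZVP//B3LYP-D3(BJ)/def2-SVP in the gas phase, in electronic energy, above the complex of the two partners. How far have the three bonds come at the transition state? Early or late is judged here by the bond orders: on average the three forming and breaking bonds have come 20% of their way at the transition state (early under 40%, late over 60%), which makes it early; the place on the way, in per cent of the stretch, is a second measure. Which of the two new bonds has come further at the transition state? At the transition state, C8-O1 is further along than O9-H1. And do O9-H1 and O1-H1, the pair that passes H1 from O1 to O9, change together or one after the other? Along the path O9-H1 and O1-H1 change together. Along the path the bonds change in one stage.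

Attention then returns to C8-O1, O9-H1 and O1-H1: at 96% of the stretch of the path in which the bonds change, the electronic energy at B3LYP-D3(BJ)/def2-SVP in the gas phase is 33.2 kcal/mol below the complex of the two partners, with C8-O1 at 1.41 Å (bond order 0.97), O9-H1 at 0.98 Å (0.79), O1-H1 at 1.82 Å (0.08). The point at 96% of that stretch is not the path's end: its energy stands 4.6 kcal/mol above the minimum at the product end of the path. The step has a -37.8 kcal/mol reaction energy at B3LYP-D3(BJ)/def2-SVP in the gas phase, in electronic energy, between the minima at the two ends of the path.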